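Look at the two reacting carbons in `O=C1C=CC(=O)[CH:10]=[C:1]1Cl.C[C:2](=[O:4])[O:7][OH:9]>>O=C1C=CC(=O)[C@@H:10]2[C@@:1]1(Cl)[O:9]2.C[C:2]([OH:4])=[O:7]`: C1 carries a chlorine, C10 a hydrogen, and each is bonded to a ring carbonyl carbon. As drawn, from left to right, this step is an epoxidation of an alkene by a peracid (the Prilezhaev reaction). What is the molecule that holds them? `O=C1C=CC(=O)[C:1](Cl)=[CH:10]1` is a six-membered ring with two ketone groups opposite each other and two carbon-carbon double bonds, one of which is C1-C10. And its partner? `C[C:2](=[O:4])[O:7][OH:9]` is peracetic acid: C2 carries a methyl group, a doubly bonded O4 and O7, and O7 is joined to O9, which bears H9. What do you find on the other side? You find the epoxide `O=C1C=CC(=O)[C@:1]2(Cl)[O:9][C@H:10]12`, with a three-membered ring of C1, C10 and O9 fused to the six-membered ring, and acetic acid, `C[C:2](=[O:7])[OH:4]`. Which bonds are new? Three bonds form: C1-O9, C10-O9 and H9-O4. Which are gone? O9-O7 and O9-H9 break. O9 passes from O7 to the two ring carbons, and H9 passes from O9 to O4. C1-C10 drops to a single bond, O7-C2 rises to a double bond, and C2-O4 drops to a single bond. The geometries come from B3LYP-D3(BJ)/def2-SVP and stay the same at both levels; each reaction energy is taken between the separate, relaxed molecules of the two sides; the comparison is of electronic energies in the gas phase. This step's reaction energy reads -39.8 kcal/mol at B3LYP-D3(BJ)/def2-SVP and -43.5 kcal/mol at ωB97M-V/def2-TZVP; the shift is -3.7 kcal/mol. Within the class, over 503 counted steps, shifts run from -2.8 kcal/mol to -1.4 kcal/mol in eight cases of ten, with a median of -2.0 kcal/mol; this step, one of those counted, lies under that span. With a further step of this class in hand, the reaction energy at ωB97M-V/def2-TZVP is estimated as the one at B3LYP-D3(BJ)/def2-SVP less 2.0 kcal/mol, with a margin of 0.8 kcal/mol (how far the span above reaches from its median); what the margin covers is the shift's spread among the counted steps, not the error of either level. This step by the rule: -39.8 kcal/mol less 2.0 kcal/mol comes to -41.8 kcal/mol; at ωB97M-V/def2-TZVP the calculation gives -43.5 kcal/mol; the difference, 1.7 kcal/mol, is outside the margin.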